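The question: which bonds are new and which are gone when the two molecules of this step combine, and what stands at each atom that reacts?

In `C[C:1](F)=[C:3]=O`, C1 bears a methyl group and a fluorine atom and is doubly bonded to C3, and C3 is doubly bonded to an unlabelled oxygen. In `CC(Cl)=[C:4]=[O:9]`, C4 is doubly bonded to O9 and also to a carbon that bears a methyl group and a chlorine atom. The product is `C/C(Cl)=[C:4]1\[O:9][C:3](=O)[C@:1]1(C)F`.

The step drawn here, read from left to right, is a [2+2] cycloaddition of two ketenes to a 4-alkylidene beta-lactone (the diketene type).

The fluorine-bearing ketene reacts at C1, its substituted end, and at C3, its central carbon. The chlorine-bearing ketene reacts at C4, its central carbon, and at O9, its oxygen. C1-C4 forms between the two carbons named, and C3-O9 forms between the central carbon of one ketene and the oxygen of the other. C1-C3 drops to a single bond. C4-O9 drops to a single bond. The product ring holds four atoms: C1, C3, O9 and C4. In it, C1 carries the methyl group and the fluorine atom and is drawn with a defined configuration. C3 is the carbonyl carbon of the lactone. C4 bears the alkylidene carbon with its methyl group and chlorine atom.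

Only the level of the energy changes: the geometries are those of B3LYP-D3(BJ)/def2-SVP; electronic energies in the gas phase are used throughout; by reaction energy is meant the difference between the separate, relaxed molecules of the two sides. At B3LYP-D3(BJ)/def2-SVP this step's reaction energy is -47.8 kcal/mol; at B3LYP-D3(BJ)/def2-TZVP it is -41.4 kcal/mol; that is a shift of +6.4 kcal/mol. Within the class, over 134 counted steps, the same change of level shifts the reaction energy by +6.4 kcal/mol in the median, by +5.9 kcal/mol to +7.2 kcal/mol in eight of ten; not among those counted, this step lies inside that span. On a further step of the class, the class's rule gives its reaction energy at B3LYP-D3(BJ)/def2-TZVP as the one at B3LYP-D3(BJ)/def2-SVP plus 6.4 kcal/mol, give or take 0.8 kcal/mol, that span's farthest reach from its median; the margin is on the shift between the two levels alone, not on how accurate either level is. On this step -47.8 kcal/mol plus 6.4 kcal/mol gives -41.4 kcal/mol, which is the value computed at B3LYP-D3(BJ)/def2-TZVP to the tenth. B3LYP-D3(BJ)/def2-TZVP puts this step's reaction energy too high: on the same geometries ωB97M-V/def2-TZVP gives -49.1 kcal/mol.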